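`CC[N:1]([SiH3:6])[C:5](C)=[O:9]>>CC/[N:1]=[C:5](\C)[O:9][SiH3:6]`

`C[C:5](=[O:9])[N:1](c1cccc(Cl)c1)[SiH3:6]>>C/[C:5]([O:9][SiH3:6])=[N:1]\c1cccc(Cl)c1`

As drawn, from left to right, either reaction is a 1,3-shift of a silyl group from nitrogen to oxygen.

Same core in both: an amide whose nitrogen, N1, carries a silyl group, Si6 with its three hydrogens. N1 is bonded to the carbonyl carbon C5, and C5 bears a methyl group and the carbonyl oxygen O9. Those four labelled atoms are the reacting atoms in both reactions. Bond changes, for both at once: Si6-O9 forms and Si6-N1 breaks, so the silyl group ends up on oxygen. N1-C5 rises to a double bond, and C5-O9 drops to a single bond.

Now the one difference, and it sits on N1 itself, an atom whose bonds change. The ethyl member has an ethyl group there, a two-carbon chain attached through its methylene carbon. The 3-chlorophenyl member has a benzene ring there, attached through one ring carbon, with the chlorine meta to that carbon and so further off from the reacting atoms. Products: each member gives a silyl imidate, with C5 holding the methyl group and O9, O9 carrying Si6, and N1 keeping its ethyl or 3-chlorophenyl group.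

The barriers are given in electronic energy, all of them at B3LYP-D3(BJ)/def2-SVP; no lower barrier is named where the two lie within 1.0 kcal/mol; the zero of both barriers is the reactant at its lowest located minimum; the energies in both media rest on the geometries optimised in the gas phase. In the gas phase the barrier is 13.6 kcal/mol for the ethyl member and 12.1 kcal/mol for the 3-chlorophenyl member: the 3-chlorophenyl member has the lower barrier, by 1.5 kcal/mol. In a conductor-like polarizable continuum model of acetonitrile one finds a barrier of 13.8 kcal/mol for the ethyl member and of 12.4 kcal/mol for the 3-chlorophenyl member: the two lie 1.4 kcal/mol apart, and the 3-chlorophenyl member has the lower barrier. The ethyl member's barrier moves by +0.2 kcal/mol from the gas phase to the conductor-like model of acetonitrile, the 3-chlorophenyl member's by +0.3 kcal/mol; taken as the 3-chlorophenyl member's barrier less the ethyl member's, the gap is -1.5 kcal/mol in the gas phase and -1.4 kcal/mol in the conductor-like model of acetonitrile, a move of 0.1 kcal/mol. Taking the counted pairs of the class together, 244 pairs of 171 reactions, by size, the median move is 0.8 kcal/mol for a barrier and 0.2 kcal/mol for a gap, and eight gaps of ten move by 0.5 kcal/mol or less; where the gap is called in the gas phase, in 162 pairs, the order holds in the conductor-like model of acetonitrile in 152, turns in none and is too close to call in 10; this pair is among those counted. Where a further pair of the class comes in, take the gap in the gas phase as the estimate of the gap in the conductor-like model of acetonitrile, usually to within 0.5 kcal/mol; a barrier by itself moves by 0.8 kcal/mol in the median, at least twice as far as a gap (0.2 kcal/mol); how true the continuum model is lies outside these numbers. This pair's gap moves by 0.1 kcal/mol, within the allowance of 0.5 kcal/mol; and the order stands: the lower barrier is the 3-chlorophenyl member's in the gas phase and in the conductor-like model of acetonitrile.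

How often such an estimate holds was counted on some computed cases of the class; for further cases it may hold less often.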